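Student: Which bonds change when this lactone loses carbon dioxide, and what barrier does the step have?

Tutor: Start from the drawing, `CC[C@@:6]1(c2ccc(Br)cc2)[CH2:4][C:5](=O)[O:9]1>>CC[C:6](c1ccc(Br)cc1)=[CH2:4].O=[C:5]=[O:9]`. As drawn, from left to right, this step is a loss of carbon dioxide from a beta-lactone ([2+2] cycloreversion to an alkene). The reactant is a four-membered lactone. C6 carries an ethyl group and a para-bromophenyl group, is bonded to the ring oxygen O9 and the ring methylene C4, and has no hydrogen. It is a stereocentre in the reactant. C4 has two hydrogens and links C6 to the carbonyl carbon C5, which bears the exocyclic oxygen and closes the ring through O9. Two bonds of the ring break: C4-C5 and C6-O9. C4-C6 rises to a double bond, and O9-C5 rises to a double bond. The alkene has C4 as its methylene end and has no stereocentre. C5 and its two oxygens, O9 among them, make up the carbon dioxide.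

Barriers are heights above the reactant at its lowest located minimum; a solvent model enters by single points alone, on the geometries optimised in the gas phase; all barriers rest on electronic energies from B3LYP-D3(BJ)/def2-SVP. For this step the calculation gives a barrier of 31.8 kcal/mol in the gas phase and of 28.3 kcal/mol in a conductor-like polarizable continuum model of toluene: the change of medium shifts the barrier by -3.5 kcal/mol. Across the 172 steps counted in this class, a median shift of -2.1 kcal/mol is found, and a span of -3.5 kcal/mol to -0.3 kcal/mol for eight of ten; this step belongs to those counted and lies at the lower edge of that span. If a further step of this class is in question, take 2.1 kcal/mol off the value in the gas phase, and the result estimates that step's barrier in the conductor-like model of toluene, the margin being 1.8 kcal/mol, the farthest that the span runs from its median; the margin is as wide as the shift scatters in the class and says nothing of a model's accuracy; at 1.8 kcal/mol the margin is over half of the median's 2.1 kcal/mol: the rule says which way the barrier shifts rather than how far. With this step's own numbers the rule reads 31.8 kcal/mol less 2.1 kcal/mol, or 29.7 kcal/mol; computed in the conductor-like model of toluene, the barrier is 28.3 kcal/mol, and that leaves 1.4 kcal/mol, inside the margin; without the 2.1 kcal/mol of the rule the gap is 3.5 kcal/mol. B3LYP-D3(BJ)/def2-SVP puts this step's gas-phase barrier too low: on the same geometries ωB97M-V/def2-TZVP gives 38.8 kcal/mol.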